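The forecaster saw the structures, the bonds that change, the level and the medium, and it saw no number of the calculation. The reaction as drawn is `COC(=O)[CH2:6][C:7]1([O:4][C:9](SC)=[S:3])CCC1>>COC(=O)[CH:6]=[C:7]1CCC1.CS[C:9](=[O:4])[SH:3]`. The step drawn here, read from left to right, is a Chugaev elimination.

Anyone can read the left side. C6 carries H6 and the ester group and is joined to C7. C7 belongs to a four-membered carbon ring and also holds O4. O4 is bonded to C9, and C9 carries the double-bonded S3 and a methylthio group. H6-S3 forms, while H6-C6 and C7-O4 break. C6-C7 rises to a double bond, O4-C9 rises to a double bond, and C9-S3 drops to a single bond.

The forecaster pictured S3 pulling H6 off C6 in one cyclic motion through six atoms. It reasoned that C7 should let go of O4 readily, since that ring carbon carries no hydrogen. It also reasoned that the ester group should make H6 comparatively acidic. The forecaster expected conjugation with the ester carbonyl to stabilize the developing double bond. The four-membered ring was thought to work the other way. The forecaster concluded that the net effect should be a slightly reduced barrier. It guessed one value for that barrier. It also guessed a length for each of the two bonds to H6. The forecaster expected the transition state to be central.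

Now the calculation. Turning to the energies, the level is ωB97M-V/def2-TZVP//B3LYP-D3(BJ)/def2-SVP in the gas phase, the energies are given in electronic energy and a barrier is counted from the minimum at the reactant end of the path, unless something else is named. The step as drawn has a reaction energy of 8.7 kcal/mol at ωB97M-V/def2-TZVP//B3LYP-D3(BJ)/def2-SVP in the gas phase, in electronic energy, between the minima at the two ends of the path. The climb comes out as a 39.2 kcal/mol barrier at ωB97M-V/def2-TZVP//B3LYP-D3(BJ)/def2-SVP in the gas phase, in electronic energy, above the minimum at the reactant end of the path. The blind forecast of 31.0 kcal/mol for the barrier in electronic energy above the minimum at the reactant end of the path at ωB97M-V/def2-TZVP//B3LYP-D3(BJ)/def2-SVP in the gas phase lies 8.2 kcal/mol under the calculated value.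

Next comes the structure at the top of that climb. At the transition state the reacting atoms form a ring of six atoms, and the arrangement is s-cis: the non-reacting carbonyl group on C6 has its oxygen on the same side of its bond to C6 as the forming double bond C6-C7. This saddle point has a single imaginary frequency of 356i cm-1. On the carbon side of the hydrogen, the path starts with H6-C6 at 1.10 Å at the reactant end of the path and arrives at H6-C6 at 1.23 Å at the transition state. The forecast of 1.35 Å for H6-C6 is 0.12 Å longer than the calculated value. On the sulfur side, the optimised structure has H6-S3 at 1.83 Å. The forecast of 1.65 Å for H6-S3 is 0.18 Å shorter than the calculated value. The path ends with H6-S3 at 1.35 Å at the product end of the path. The carbon-oxygen bond on the ring goes from C7-O4 at 1.45 Å at the reactant end of the path to C7-O4 at 2.14 Å at the transition state.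

How far has each bond come? Here the charges are IAO charges and the bond orders are of Wiberg's kind, in the IAO basis, at B3LYP-D3(BJ)/def2-SVP. The saddle point shows a C6-C7 bond order of 1.24 at the transition state, an O4-C9 bond order of 1.52 and a C9-S3 bond order of 1.30. The oxygen that leaves the ring carbon goes from -0.30 e on O4 at the reactant end of the path to -0.45 e on O4 at the transition state. For the bonds drawn as forming or breaking, H6-S3 has made 31% of its change in bond order, H6-C6 has made 37% of its change in bond order, and C7-O4 has made 71% of its change in bond order. Over the whole set, the three forming and breaking bonds have made 46% of their change in bond order on average, with a synchronicity of 0.73 at the transition state. As for the look of the saddle point, the blind forecast that the transition state would be central holds: the saddle point is central.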